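In `[NH2:6][C:3](=[O:7])[C@H:2]1CO1` the carbon C2 belongs to a three-membered ring made up of two carbons and an oxygen, and it carries the amide carbon C3 as its substituent outside that ring. C3 in turn holds the carbonyl oxygen O7 and the amino nitrogen N6. In the product `[NH2:6][C-:3]=[O+:7][C@H:2]1CO1` the same ring carbon is attached to O7, and C3 is left with two neighbours, O7 and N6, and a formal negative charge, while O7 is drawn with a formal positive charge. Written with labels, the step is `C1O[C@H:2]1[C:3](=[O:7])[NH2:6]>>C1O[C@H:2]1[O+:7]=[C-:3][NH2:6]`. The drawn structures thus ask for two events: C3-C2 breaks, and O7-C2 forms. C2 passes from one end of the carbonyl group to the other, and at the saddle point C2, C3 and O7 make up a three-membered ring of reacting atoms, with N6 attached to C3 outside it.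

The saddle point and the minima on both sides of it were optimised at B3LYP-D3(BJ)/def2-SVP; every other level enters as a single point on those geometries. Two questions are open. How high is the barrier for this shift of C2, and how high does the product lie above the amide? And how does each number read at the other levels? For what comes next, energies are given in electronic energy at B3LYP-D3(BJ)/def2-SVP in the gas phase, unless something else is named, and a barrier is counted from the minimum at the reactant end of the path. At the geometry's own level the climb to the saddle point comes out as a 99.6 kcal/mol barrier in electronic energy above the minimum at the reactant end of the path at B3LYP-D3(BJ)/def2-SVP in the gas phase. Across the whole step the calculation finds a reaction energy of 50.0 kcal/mol in electronic energy between the minima at the two ends of the path at B3LYP-D3(BJ)/def2-SVP in the gas phase.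

The nearest level by name leaves out the dispersion term and yields a 98.8 kcal/mol barrier in electronic energy above the minimum at the reactant end of the path at B3LYP/def2-SVP//B3LYP-D3(BJ)/def2-SVP in the gas phase. The accompanying value for the step is a reaction energy of 48.7 kcal/mol in electronic energy between the minima at the two ends of the path at B3LYP/def2-SVP//B3LYP-D3(BJ)/def2-SVP in the gas phase. As for the correction itself, at B3LYP-D3(BJ)/def2-SVP, in electronic energy, the D3(BJ) dispersion term moves the barrier, counted from the minimum at the reactant end of the path, by 0.7 kcal/mol, which counts as about the same.

The remaining level returns a 98.0 kcal/mol barrier in electronic energy above the minimum at the reactant end of the path at ωB97M-V/def2-TZVP//B3LYP-D3(BJ)/def2-SVP in the gas phase. Between the two minima it has a reaction energy of 47.0 kcal/mol in electronic energy between the minima at the two ends of the path at ωB97M-V/def2-TZVP//B3LYP-D3(BJ)/def2-SVP in the gas phase. For the barrier, set against B3LYP-D3(BJ)/def2-SVP, ωB97M-V/def2-TZVP//B3LYP-D3(BJ)/def2-SVP lowers the barrier, counted from the minimum at the reactant end of the path, by 1.6 kcal/mol, both in electronic energy in the gas phase.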